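Which bonds must be made and which broken to turn the two molecules of `O=c1o[cH:6][c:5](Cl)[cH:2][cH:4]1.[CH:9]#[CH:7]>>O=C1O[C@H:6]2[C:5](Cl)=[CH:2][C@@H:4]1[CH:9]=[CH:7]2` into the single product?

The step drawn here, read from left to right, is a Diels-Alder reaction of a 2-pyrone with an alkyne.

Two bonds form: C4-C9 and C6-C7. No bond breaks outright as drawn. On the left stands the pyrone `O=c1[cH:4][cH:2][c:5](Cl)[cH:6]o1`, a six-membered ring of five carbons and one oxygen, with a carbonyl group on a ring carbon next to the ring oxygen. C6 carries one hydrogen and is bonded to the ring oxygen, while C4 carries one hydrogen and is bonded to the carbonyl carbon. A chlorine atom stands on C5, the ring neighbour of C6. The partner is ethyne `[CH:9]#[CH:7]`, whose carbons C7 and C9 each carry one hydrogen. Written with localised bonds, the pyrone has its carbon-carbon double bonds at C4-C2 and C5-C6. C4-C2 drops to a single bond, C5-C6 drops to a single bond, and C2-C5 rises to a double bond. C9-C7, a triple bond in ethyne, is a double bond in the product. The right side is the bicyclic lactone `O=C1O[C@@H:6]2[CH:7]=[CH:9][C@H:4]1[CH:2]=[C:5]2Cl`: C4 and C6 are its bridgeheads, joined through the lactone unit, through C2 and C5, and through C9 and C7.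

The geometries come from B3LYP-D3(BJ)/def2-SVP and stay the same at both levels; the energies are electronic, in the gas phase; each reaction energy is taken between the separate, relaxed molecules of the two sides. From B3LYP/def2-SVP to B3LYP-D3(BJ)/def2-SVP this step's reaction energy goes from -34.6 kcal/mol to -40.8 kcal/mol; the shift is -6.2 kcal/mol. Over 389 counted steps of this class, the shift has its median at -9.0 kcal/mol; -10.6 kcal/mol to -7.8 kcal/mol holds eight of ten; this step, one of those counted, lies over that span. As to a further step of the class, its reaction energy at B3LYP/def2-SVP less 9.0 kcal/mol stands for the one at B3LYP-D3(BJ)/def2-SVP; 1.6 kcal/mol is the margin, that span's farthest reach from its median; the margin is on the shift between the two levels alone, not on how accurate either level is. This step by the rule: -34.6 kcal/mol less 9.0 kcal/mol comes to -43.6 kcal/mol; the value computed at B3LYP-D3(BJ)/def2-SVP is -40.8 kcal/mol, 2.8 kcal/mol away, outside the margin.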